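`N#CC[N:5]=[N+:3]=[N-:9].C[C:8](C1CC1)=[CH2:1]`

Two new bonds have to be made, and two drawn double bonds have to give way: N5-N3 drops to a single bond, and C8-C1 drops to a single bond. What has to be known is where these atoms stand. In the azide `N#CC[N:5]=[N+:3]=[N-:9]`, N5 bears the cyanomethyl group, N3 is the central nitrogen and N9 is the terminal one. In the alkene `C[C:8](C1CC1)=[CH2:1]`, C8 bears the methyl group and the cyclopropyl group, and C1 is the methylene end.

The drawn structures leave a choice, since each nitrogen end can meet either carbon end. On the substituted carbon at substituted nitrogen path, N5-C8 forms and N9-C1 forms, and the product is `C[C@@:8]1(C2CC2)[CH2:1][N:9]=[N:3][N:5]1CC#N`. On the substituted carbon at terminal nitrogen path, N5-C1 forms and N9-C8 forms, and the product is `C[C@@:8]1(C2CC2)[CH2:1][N:5](CC#N)[N:3]=[N:9]1`. Both products hold a five-membered ring made of C8, C1 and the three nitrogens. The two rings differ in the neighbour of C8: it is N5 in the one and N9 in the other.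

The drawings stop there, and three questions are open. What state are the new bonds in at each transition state? How high is each barrier? And what, beyond the heights, sets the two transition states apart?

Take the forming bonds one path at a time, with the measure fixed beforehand: by bond order is meant the Wiberg bond order in the IAO basis, at B3LYP-D3(BJ)/def2-SVP. At both saddle points the reacting atoms form a ring of five atoms. On the route that joins N5 to C8, N5-C8 stands at 26% of its change in bond order at the transition state of the substituted carbon at substituted nitrogen path, and N9-C1 stands at 39% of its change in bond order. Turning to the route that joins N5 to C1, N5-C1 stands at 33% of its change in bond order at the transition state of the substituted carbon at terminal nitrogen path, and N9-C8 stands at 33% of its change in bond order.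

Those shares describe bonds, and the energy is the next thing to know. How high does each path go? What follows is electronic energy at ωB97M-V/def2-TZVP on geometries from B3LYP-D3(BJ)/def2-SVP in the gas phase wherever nothing else is named, with each barrier counted from the separated molecules. On that footing, from the substituted carbon at substituted nitrogen path to the substituted carbon at terminal nitrogen path the barrier in electronic energy above the separated molecules at ωB97M-V/def2-TZVP//B3LYP-D3(BJ)/def2-SVP in the gas phase goes up by 1.6 kcal/mol, from 17.3 kcal/mol to 18.9 kcal/mol. Which path does the calculation put in front? The substituted carbon at substituted nitrogen path is favoured over the substituted carbon at terminal nitrogen path, of the paths computed.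

A verdict on two saddle points leaves open what sets them apart, and a sceptic takes that one question at a time. Does one of them stand at a different point along its path? The transition state is early in both paths, and the mean share of their change in bond order that the two forming bonds have made at the transition state of the substituted carbon at substituted nitrogen path, 32%, and that at the transition state of the substituted carbon at terminal nitrogen path, 33%, are about the same. Are the two new bonds of each path in balance with each other? The measure for that is the synchronicity, and the synchronicity at the transition state of the substituted carbon at terminal nitrogen path, 0.99, is larger than that at the transition state of the substituted carbon at substituted nitrogen path, 0.81.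

The two rings themselves remain to be asked about. What does the calculation give for each product, measured against the starting molecules? Here the reaction energy in electronic energy between the separate, relaxed molecules of the two sides at ωB97M-V/def2-TZVP//B3LYP-D3(BJ)/def2-SVP in the gas phase on the substituted carbon at terminal nitrogen path, -35.8 kcal/mol, is lower than that on the substituted carbon at substituted nitrogen path, -33.3 kcal/mol.

One doubt is left, and it concerns the energies themselves. How do the two barriers stand at the level of the geometries? The barrier in electronic energy above the separated molecules at B3LYP-D3(BJ)/def2-SVP in the gas phase on the substituted carbon at terminal nitrogen path, 12.3 kcal/mol, is higher than that on the substituted carbon at substituted nitrogen path, 10.2 kcal/mol.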